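`CO[C:8]([CH:6]=[CH2:3])=[CH2:5].O=[N+]([O-])[CH:9]=[CH2:2]`

A: What do these two molecules become, and which bonds change between the two sides?

B: Start with the ring of six atoms in which the bonds change, C3, C6, C8, C5, C2 and C9, all labelled in the reaction as drawn: `CO[C:8]([CH:6]=[CH2:3])=[CH2:5].O=[N+]([O-])[CH:9]=[CH2:2]>>CO[C:8]1=[CH:6][CH2:3][C@@H:9]([N+](=O)[O-])[CH2:2][CH2:5]1`. The step drawn here, read from left to right, is a Diels-Alder reaction. Two separate molecules stand on the left. One is `[CH2:3]=[CH:6][C:8](=[CH2:5])OC`, a chain of four carbons with double bonds at C3-C6 and C8-C5, joined by the single bond C6-C8. A methoxy group sits on C8. The other is `[CH2:2]=[CH:9][N+](=O)[O-]`, nitroethene, with its double bond at C9-C2 and the nitro group on C9. C3, C5 and C2 are methylene ends, each bearing two hydrogens, while C6 and C9 bear one each. One molecule stands on the right: `CO[C:8]1=[CH:6][CH2:3][C@@H:9]([N+](=O)[O-])[CH2:2][CH2:5]1`, a cyclohexene. Two bonds are new. C3-C9 forms between one end of the chain and the nitro-bearing carbon, and C5-C2 forms between the other end and the methylene carbon of nitroethene. C3-C6, C8-C5 and C9-C2 each drop to a single bond, and C6-C8 rises to a double bond. C9 is a stereocentre in the product, drawn with one configuration. In this class two molecules become one; for both reaction energies the reactant side's energy is taken off the product side's: a difference between the separate, relaxed molecules of the two sides; a single level serves throughout, B3LYP-D3(BJ)/def2-SVP in the gas phase, for geometries and harmonic frequencies too; free energies are for ideal gases at 298.15 K, each species at 1 atm. For this step the calculation gives a reaction energy of -51.3 kcal/mol in electronic energy and of -32.5 kcal/mol in free energy: its correction is +18.8 kcal/mol. +14.3 kcal/mol is the entropy term by itself: two freely moving molecules have become one, which trades translation and rotation for vibration; the remaining +4.5 kcal/mol of the correction comes from zero-point energy and thermal enthalpy. Class aside, over 22,021 computed steps in which two molecules become one, none larger than 28 non-hydrogen atoms, the median of the corrections is +18.1 kcal/mol and four in five fall between +16.1 kcal/mol and +19.7 kcal/mol; a step of an unknown class can go by this: add 18.1 kcal/mol to its electronic reaction energy, give or take 2.0 kcal/mol. The margin is too narrow for some kinds of joining, though, whose correction is only about 15 kcal/mol. In this one class 4,078 steps are counted: median correction +18.9 kcal/mol, four fifths of them between +17.3 kcal/mol and +19.7 kcal/mol; this step lies inside that range. The finer rule puts the reaction energy in free energy of a further step of the class at its electronic reaction energy plus 18.9 kcal/mol, margin 1.6 kcal/mol, that range's farthest reach from its median; the two margins come from how far the corrections scatter; the error of the level itself is in neither. The coarser rule, worked on this step, gives -33.2 kcal/mol where the calculation has -32.5 kcal/mol: 0.7 kcal/mol apart, inside the coarser rule's margin of 2.0 kcal/mol. The class's rule on this step: -51.3 kcal/mol plus 18.9 kcal/mol gives -32.4 kcal/mol, 0.1 kcal/mol from the computed -32.5 kcal/mol, inside the class's margin of 1.6 kcal/mol; the nearer estimate is the class's.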